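Which bonds have to be made and broken in this step, and what does its barrier come to?

The bonds to make and break carry their atom labels in the reaction as drawn: `C=[C:3](C)/[C:1](N)=[C:9](/N)[NH:8]N>>C=[C:3](C)[NH:8]N.N[C:1]#[C:9]N`. A carbon-nitrogen bond forms, a carbon-carbon bond breaks, a carbon-nitrogen bond breaks and a carbon-carbon double bond becomes a triple bond: this pattern the step shares with the other members of its class, steps that start from one molecule, all from a public data set, all recomputed at one level. The sorting looks at the changing bonds and at which of them share an atom, at nothing beyond in the molecule; the members hold up to 10 non-hydrogen atoms.

Here N8-C3 forms, C1-C3 and N8-C9 break, and C9-C1 rises to a triple bond. The reactant is one open-chain molecule, a diene with a methylene end. C3 bears that methylene group, a methyl group and C1. C1 bears an amino group and holds the double bond to C9. C9 bears another amino group and N8. N8 is the inner nitrogen of a hydrazine unit: it carries one hydrogen and a terminal amino group. C3 and N8 stand three bonds apart in the reactant, along the chain C3, C1, C9, N8. At the saddle point these four reacting atoms form a ring of four atoms. Two molecules come out of the step. One is a hydrazine with an isopropenyl group on N8: what is new in it is the N8-C3 bond, and C3 now bears N8 in place of C1. The other is diaminoacetylene, in which C1 and C9 are joined by a triple bond and each bears an amino group as its only substituent.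

Both barriers count from the minimum at the reactant end of the path, at B3LYP-D3(BJ)/def2-SVP, with geometries and harmonic frequencies of that level, as an ideal gas at 298.15 K and 1 atm; in this class one molecule passes through the saddle point. The Gibbs free energy of activation is the electronic barrier plus the changes in zero-point energy and thermal enthalpy, plus the entropy term, which is minus the temperature times the change in entropy. A correction of -2.5 kcal/mol leads from this step's barrier of 83.3 kcal/mol in electronic energy to 80.8 kcal/mol in free energy. Counted over 50 of the class's steps, the correction has a median of -2.6 kcal/mol; the middle four fifths reach from -4.0 kcal/mol to -1.3 kcal/mol; the step told here lies inside that range. A margin of 1.4 kcal/mol around the electronic barrier less 2.6 kcal/mol took in at least four in five of these steps: keep it for a further step. What the median correction gives here, 80.7 kcal/mol, misses the computed 80.8 kcal/mol by 0.1 kcal/mol: inside the margin.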